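`Cc1cc(=O)c(C(C)(C)O)cc2c1[C:4](=[O:6])C[C@@H]2C.[RuH:3]<-1<-2<-3<-4<-5<-6(<-[cH]7[cH]1[cH]2[cH]3[cH]4[cH]57)[N](S(=O)(c1ccc(cc1)C)=O)CC[NH2:1]6`

We begin with the organic partner, a ketone whose carbon C4 is bound into a five-membered ring fused to a seven-membered ring, and we put the whole step on the board: `Cc1cc(=O)c(C(C)(C)O)cc2c1[C:4](=[O:6])C[C@@H]2C.[RuH:3]<-1<-2<-3<-4<-5<-6(<-[cH]7[cH]1[cH]2[cH]3[cH]4[cH]57)[N](S(=O)(c1ccc(cc1)C)=O)CC[NH2:1]6>>Cc1cc(=O)c(C(C)(C)O)cc2c1[C@@H:4]([OH:6])C[C@@H]2C.[Ru:3]<-1<-2<-3<-4<-56(<-[cH]7[cH]5[cH]1[cH]2[cH]3[cH]47)[NH:1]CC[N]6S(c1ccc(cc1)C)(=O)=O`.

What happens here is the reduction of a carbonyl group by a ruthenium hydride and the amine bound beside it. At the start Ru3 bears benzene and a tosylated ethylenediamine. Ru3 also holds the hydride H3 and the amine nitrogen N1, which carries H1, and the sulfonamide nitrogen sits on the metal beside them. The origin of both energies and geometries is OrbMol v2 (a neural network potential). As drawn, C4-H3 and O6-H1 form while Ru3-H3 and N1-H1 break. At the start and at the end the two drawn molecules lie together as a single complex. In the arrangement computed, the aromatic ring on C4 points away from the ring ligand of Ru3.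

The forecaster was given the drawing, the kind of step, the method and a note on the starting form, and no number. The forecaster reasoned that the ring ligand and the sulfonamide nitrogen held ruthenium in a compact, electron-rich pocket, which made H3 strongly hydridic, and that the acidic H1 would reach O6 in a hydrogen bond that organised the start and added a little to the barrier. It judged C4 a good hydride acceptor, a ketone carbon in a five-membered ring attached to an electron-poor seven-membered ring, with some ring strain relieved as it pyramidalised. It weighed against this the ring methyl crowding C4 and the lost attractive contact with the benzene ligand, and it expected these to make the climb somewhat harder than an unhindered, favourably oriented approach. It expected a concerted but uneven transfer, with H3 well ahead of H1 and still nearer to ruthenium than to C4 at the transition state. It reasoned that the new carbon-hydrogen and oxygen-hydrogen bonds roughly offset the loss of the carbonyl, its conjugation, the metal hydride and the nitrogen-hydrogen bond, and it expected the product alcohol to hydrogen-bond to the basic amido nitrogen, leaving the step nearly thermoneutral and slightly uphill.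

Now we turn to the calculation and write the saddle point on the board. The hydride still bridges metal and carbon at the transition state, nearer to carbon, while the proton is on the move. C4-H3 is 1.24 Å at the transition state, and at the saddle point Ru3-H3 is 1.94 Å. O6-H1 measures 1.36 Å at the saddle point, and at the saddle point N1-H1 reads 1.16 Å. We sketch the two angles next: the angle Ru3-H3-C4 measures 144° at the saddle, and at the transition state the angle N1-H1-O6 comes to 168°. We add the heavy-atom frame: O6-C4 measures 1.32 Å in the transition structure, and Ru3-N1 is 2.08 Å in the transition structure. No bond lengths are given for the start and the end, as too few were checked. The forecast of 1.55 Å for C4-H3 at the saddle turned out 0.31 Å too long, and the guess for Ru3-H3 at the saddle point, 1.74 Å, proved 0.20 Å too short.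

Now we come to the energies. OrbMol v2 imitates ωB97M-V/def2-TZVPD; a small network taught at that level on similar steps corrected the electronic energies. The electronic energies hold no zero-point energy, and a hydrogen moves in this step. Numbers mean gas-phase electronic energy, measured from the first minimum. We read off a climb of 25.6 kcal/mol to the saddle point. The barrier starts from one conformer and arrangement of the partners, and a lower one is not ruled out. For the barrier the guess stood at 9.0 kcal/mol, 16.6 kcal/mol too low. Counted from the start, the final form is 8.1 kcal/mol higher. For end minus start the forecast was 1.5 kcal/mol, 6.6 kcal/mol too low. A stop on the way, at an ion pair in which only the hydride has moved, is not ruled out by this method, and it would mean a second saddle point. The earlier and later steps of the cycle were left out.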